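`CC(=O)[N:5]1[CH2:2][CH:6]=[C:4]1c1ccoc1`

An acetyl group sits on N5 and a furan ring on C4; I read that straight off the drawing, `CC(=O)[N:5]1[CH2:2][CH:6]=[C:4]1c1ccoc1>>CC(=O)/[N:5]=[C:4](\c1ccoc1)[CH:6]=[CH2:2]`. C2 is a methylene carbon bonded to N5 and C6. C6 carries one hydrogen. N5, C2, C6 and C4 make up a four-membered ring, with its double bond between C4 and C6. On the right I find an open chain, with the acetyl group still on N5 and the furan ring still on C4.

The step drawn here, read from left to right, is a ring opening of N-acyl-2-azetines to N-acyl-1-azadienes.

Now the bonds, one at a time. N5-C2 breaks. N5-C4 rises to a double bond. C6-C2 rises to a double bond. C4-C6 drops to a single bond. That settles what I need from the drawing.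

Two questions stay open. How high is the saddle point of this step? How far does that number differ from one level to another?

I fix the geometry next. The saddle point and the minima on both sides were optimised at B3LYP-D3(BJ)/def2-SVP in gas phase. The other two levels, PBE0-D3(BJ)/def2-SVP and ωB97X-D/def2-TZVP, are single points on those same structures. What follows is electronic energy at B3LYP-D3(BJ)/def2-SVP in the gas phase, with each barrier counted from the minimum at the reactant end of the path, wherever nothing else is named.

I take the shifts now, and I start with the level that keeps the basis set. Going from B3LYP-D3(BJ)/def2-SVP to PBE0-D3(BJ)/def2-SVP//B3LYP-D3(BJ)/def2-SVP, in electronic energy in the gas phase, raises the barrier, counted from the minimum at the reactant end of the path, by 4.5 kcal/mol. Next comes the level with another functional and another basis set. Going from B3LYP-D3(BJ)/def2-SVP to ωB97X-D/def2-TZVP//B3LYP-D3(BJ)/def2-SVP, in electronic energy in the gas phase, raises the barrier, counted from the minimum at the reactant end of the path, by 3.9 kcal/mol.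

Only now do I write down the barriers, in the same order. The climb from `CC(=O)N1CC=C1c1ccoc1` comes out as a 35.1 kcal/mol barrier at B3LYP-D3(BJ)/def2-SVP in the gas phase, in electronic energy, above the minimum at the reactant end of the path. Beside it I set a 39.6 kcal/mol barrier at PBE0-D3(BJ)/def2-SVP//B3LYP-D3(BJ)/def2-SVP in the gas phase, in electronic energy, above the minimum at the reactant end of the path. The third entry is a 39.0 kcal/mol barrier at ωB97X-D/def2-TZVP//B3LYP-D3(BJ)/def2-SVP in the gas phase, in electronic energy, above the minimum at the reactant end of the path.

One question remains: how do the two ends of the path compare? For `C=C/C(=N/C(C)=O)c1ccoc1` against `CC(=O)N1CC=C1c1ccoc1`, the calculation has a -6.9 kcal/mol reaction energy at B3LYP-D3(BJ)/def2-SVP in the gas phase, in electronic energy, between the minima at the two ends of the path. I note next to it a -1.0 kcal/mol reaction energy at PBE0-D3(BJ)/def2-SVP//B3LYP-D3(BJ)/def2-SVP in the gas phase, in electronic energy, between the minima at the two ends of the path. My third entry for this pair is a -5.4 kcal/mol reaction energy at ωB97X-D/def2-TZVP//B3LYP-D3(BJ)/def2-SVP in the gas phase, in electronic energy, between the minima at the two ends of the path.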